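Which bonds change in `O=[C:2]=[N:8]CO.C=[CH:4]C>>C=[C:4](C)[C:2](=O)[NH:8]CO`, and what correction does the barrier of this step carry?

A class here gathers steps in which the same bonds change; in this step a carbon-carbon bond forms, a hydrogen-nitrogen bond forms, a carbon-hydrogen bond breaks and a carbon-nitrogen double bond becomes a single bond; its fellow members are steps that start from two molecules, from a public data set, recomputed here. Membership goes by the changing bonds and by which of them share an atom, not by what else the molecules bear; the largest member has 10 non-hydrogen atoms.

The bonds to make are C2-C4 and N8-H4, the bond to break is C4-H4, and N8-C2 drops to a single bond. One partner is hydroxymethyl isocyanate. C2 is its central carbon, doubly bonded to oxygen on one side and to N8 on the other. N8 carries a hydroxymethyl group, a methylene carbon bearing a hydroxyl group, and neither C2 nor N8 bears a hydrogen in this molecule. The other partner is propene. C4 is its middle carbon, and it carries H4, a methyl group and a methylene end joined to it by a double bond. H4 is the one hydrogen on that middle carbon. At the saddle point, C2, C4, H4 and N8 form a ring of four atoms. The product is an amide, new in its C2-C4 and N8-H4 bonds: C2 now bears the oxygen, N8 and C4, N8 bears the former H4, C2 and the hydroxymethyl carbon, and C4 bears C2 in the place of H4.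

Measured from the separated molecules, the two barriers share one level, B3LYP-D3(BJ)/def2-SVP in the gas phase, which also gave geometries and harmonic frequencies; in this class two molecules meet at the saddle point. A barrier with zero-point energy is the electronic barrier plus the change in the energy that vibrations retain at absolute zero. This step has an electronic barrier of 54.2 kcal/mol; with zero-point energy it stands at 52.5 kcal/mol: a correction of -1.7 kcal/mol. The class is counted over 75 steps: their median correction is -1.8 kcal/mol, and four in five of them fall between -2.5 kcal/mol and -0.5 kcal/mol; the step told here lies inside that range. To estimate a further step of this class, take 1.8 kcal/mol off its electronic barrier and expect to be within 1.3 kcal/mol, as for at least four in five counted steps. Tried on this step: 54.2 kcal/mol with 1.8 kcal/mol taken off comes to 52.4 kcal/mol; the calculation gives 52.5 kcal/mol: 0.1 kcal/mol off, inside the margin.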